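`C/[N+:5]([O-:4])=[CH:8]/c1ccc(Cl)cc1.FC(F)(F)[C:9]#[CH:6]`

Two bonds have to be made, C8-C6 and O4-C9, and none has to be broken in `C/[N+:5]([O-:4])=[CH:8]/c1ccc(Cl)cc1.FC(F)(F)[C:9]#[CH:6]>>C[N:5]1[O:4][C:9](C(F)(F)F)=[CH:6][C@@H:8]1c1ccc(Cl)cc1`. The step drawn here, read from left to right, is a 1,3-dipolar cycloaddition of a nitrone to an alkyne. In the nitrone, N5 carries a methyl group and a formal positive charge; it is joined to O4, which carries a formal negative charge, and by a double bond to C8. C8 bears one hydrogen and a para-chlorophenyl group. The alkyne is a terminal one: C6 bears a hydrogen, C9 bears a trifluoromethyl group, and C6-C9 is a triple bond. The new bond C8-C6 joins the aryl-bearing carbon of the nitrone to the hydrogen-bearing end of the alkyne, and the new bond O4-C9 joins the oxygen to the carbon that bears the trifluoromethyl group. The product is a single molecule with a five-membered ring of N5, O4, C9, C6 and C8. C8-N5 drops to a single bond, and C6-C9 is a double bond in the product. N5 and O4 carry no formal charge in the product. C8 has four different substituents: a hydrogen, the para-chlorophenyl group, N5 and C6. It is a stereocentre, drawn with one configuration. A reaction energy is the difference between the separate, relaxed molecules of the two sides; both levels are run on one set of geometries, from B3LYP-D3(BJ)/def2-SVP; all energies are electronic energies in the gas phase. For this step the calculation gives a reaction energy of -41.2 kcal/mol at B3LYP/def2-SVP and of -47.4 kcal/mol at B3LYP-D3(BJ)/def2-SVP, a shift of -6.2 kcal/mol. For this class (416 counted steps), the median shift is -6.9 kcal/mol, with eight of ten between -8.7 kcal/mol and -5.4 kcal/mol; among those counted, this step lies inside that span. Given a further step of the class, the estimate of the reaction energy at B3LYP-D3(BJ)/def2-SVP is the value at B3LYP/def2-SVP less 6.9 kcal/mol, allowing 1.8 kcal/mol (how far the span above reaches from its median); it is the shift's spread that the margin measures: how near either level comes to the true value is another matter. Applied to this step, the rule turns -41.2 kcal/mol into -48.1 kcal/mol (less 6.9 kcal/mol), where B3LYP-D3(BJ)/def2-SVP gives -47.4 kcal/mol, 0.7 kcal/mol away, inside the margin.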